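The forecaster thought at once of a six-membered ring of reacting atoms when it saw `C[Si](C)(C)/[CH:3]=[CH:7]/[CH2:9][O:4][CH:1]=[CH2:6]` beside `C[Si](C)(C)[C@@H:3]([CH2:6][CH:1]=[O:4])[CH:7]=[CH2:9]`. Follow the chain with me. C6 and C1 make up the vinyl group, and C1 is bonded to O4. O4 is bonded to the methylene carbon C9, and then come C7 and C3. C3 carries the trimethylsilyl group. In the product C3 is tied to C6, and O4 sits in an aldehyde. So C6-C3 forms and O4-C9 breaks. Around the ring, C1-O4 rises to a double bond and C9-C7 rises to a double bond. C6-C1 drops to a single bond, and so does C7-C3, which drops to a single bond as well. The six reacting atoms close to a ring at the transition state, and its shape here is a boat.

How high did the forecaster put the barrier? The forecaster reasoned that six electrons would have to reorganize at once, and it reasoned that this would keep the cost up even with a carbonyl group as the reward. It expected the boat to cost extra over a chair through eclipsing along the ring. The forecaster argued that the silyl group on C3 would get in the way of the new bond at that very carbon, and it thought that the group would give no electronic help there.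

What about the two distances? The forecaster expected the two bond changes to run out of step, with the carbon-oxygen bond already stretched while the carbon-carbon bond would still be long. It guessed that a boat would hold its two ends somewhat further apart than a chair would. And the position of the saddle point? The forecaster judged that both bonds would stand about midway between their two ends, so it expected a central transition state.

Now to what the calculation gives, geometry to begin with. The saddle point shows 2.45 Å for C6-C3 and 2.01 Å for O4-C9 at the transition state. For scale, the path has O4-C9 measuring 1.42 Å at the reactant end of the path and C6-C3 measuring 1.56 Å at the product end of the path. The vibration that carries the molecule across appears as a single imaginary frequency of 392i cm-1. Which bond moves in it? The calculation gives the shares: of the stretching of the two forming and breaking bonds in the imaginary mode, O4-C9 makes up 59%.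

How far has each bond come? One convention is needed here: by bond order is meant the Wiberg bond order in the IAO basis, by charge the IAO charge, at B3LYP-D3(BJ)/def2-SVP. The calculation finds a C6-C3 bond order of 0.29 at the transition state and an O4-C9 bond order of 0.36. On the scale from reactant to product, C6-C3 has covered 29% of the way to its product bond order, while O4-C9 has covered 62% of the way to its product bond order. As for the sequence, along the path C6-C3 lags behind O4-C9. Averaged over the pair, the two forming and breaking bonds have made 45% of their change in bond order on average at the transition state. You may also ask about the four bonds around the ring. The calculation gives a C1-O4 bond order of 1.44 and a C9-C7 bond order of 1.43. Beside these stand a C6-C1 bond order of 1.50 and a C7-C3 bond order of 1.51. Is there a stop on the way? By the calculation, the path has a single stage.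

Now you need energies, and with them a second convention: unless something else is named, an energy here is an electronic energy at ωB97M-V/def2-TZVP on geometries from B3LYP-D3(BJ)/def2-SVP in the gas phase, and a barrier is counted from the reactant at its lowest located minimum. The calculation gives a 37.1 kcal/mol barrier in electronic energy above the reactant at its lowest located minimum at ωB97M-V/def2-TZVP//B3LYP-D3(BJ)/def2-SVP in the gas phase. Across the whole step it gives a reaction energy of -16.4 kcal/mol in electronic energy between the separate, relaxed molecules of the two sides at ωB97M-V/def2-TZVP//B3LYP-D3(BJ)/def2-SVP in the gas phase.

Go through the guesses with me, one at a time. On the position of the saddle point: the blind forecast that the transition state would be central holds: the saddle point is central. On the breaking bond: the blind forecast of 1.95 Å for O4-C9 at the transition state came out 0.06 Å too short, which counts as a hit. On the forming bond: the forecast of 2.25 Å for C6-C3 came out 0.20 Å too short. On the height of the climb: the blind forecast of 33.0 kcal/mol for the barrier in electronic energy above the reactant at its lowest located minimum at ωB97M-V/def2-TZVP//B3LYP-D3(BJ)/def2-SVP in the gas phase came out 4.1 kcal/mol too low.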